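In `O=[C:4]1[CH2:6][C:1](c2cccc(F)c2)=[C:7](Cl)[CH2:9][O:5]1>>O=[C:4]=[O:5].Fc1cccc([C:1](=[CH2:6])[C:7](Cl)=[CH2:9])c1`, the left side is a ring of six atoms. The carbonyl carbon C4 is bonded to the ring oxygen O5 and to the methylene carbon C6. C6 is bonded to C1, which bears a phenyl ring with a fluorine on it. C1 is joined by a double bond to C7, which carries the chlorine. C7 is bonded to the second methylene carbon, C9, and C9 is bonded to O5.

Which bonds have to change to reach the right side? C6-C4 breaks, and C9-O5 breaks. O5-C4 rises to a double bond. C6-C1 and C7-C9 each rise to a double bond, and C1-C7 drops to a single bond. On the right, C4 stands between its two oxygens, and the carbons C6, C1, C7 and C9 form a chain.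

As drawn, from left to right, this step is a retro-hetero-Diels-Alder loss of carbon dioxide from a 3,6-dihydro-2-pyranone to a diene.

The saddle point and the minima on both sides were optimised at B3LYP-D3(BJ)/def2-SVP, and every other level here is a single point on those structures. What barrier does each level give for this saddle point? What reaction energy does each give? And how far does each barrier lie from the value at the level of the optimisation?

Take the barriers. Energies are given in electronic energy at B3LYP-D3(BJ)/def2-SVP in the gas phase, unless something else is named, and a barrier is counted from the reactant at its lowest located minimum. The calculation finds a 39.5 kcal/mol barrier in electronic energy above the reactant at its lowest located minimum at B3LYP-D3(BJ)/def2-SVP in the gas phase. A single point with the basis set changed gives a 36.7 kcal/mol barrier in electronic energy above the reactant at its lowest located minimum at B3LYP-D3(BJ)/def2-TZVP//B3LYP-D3(BJ)/def2-SVP in the gas phase. The next single point changes both functional and basis set, and it delivers a 48.7 kcal/mol barrier in electronic energy above the reactant at its lowest located minimum at M06-2X/6-31G(d)//B3LYP-D3(BJ)/def2-SVP in the gas phase. Keeping that functional and changing the basis set gives a 47.3 kcal/mol barrier in electronic energy above the reactant at its lowest located minimum at M06-2X/def2-TZVP//B3LYP-D3(BJ)/def2-SVP in the gas phase. The last single point brings a third functional, and it returns a 42.7 kcal/mol barrier in electronic energy above the reactant at its lowest located minimum at PBE0-D3(BJ)/def2-TZVP//B3LYP-D3(BJ)/def2-SVP in the gas phase.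

Now the two sides of the step as separate molecules, the ring on the left and the pair on the right. The level of the optimisation yields a 3.0 kcal/mol reaction energy in electronic energy between the separate, relaxed molecules of the two sides at B3LYP-D3(BJ)/def2-SVP in the gas phase. Its single-point partner in the series has a -3.8 kcal/mol reaction energy in electronic energy between the separate, relaxed molecules of the two sides at B3LYP-D3(BJ)/def2-TZVP//B3LYP-D3(BJ)/def2-SVP in the gas phase. The next entry is a 7.3 kcal/mol reaction energy in electronic energy between the separate, relaxed molecules of the two sides at M06-2X/6-31G(d)//B3LYP-D3(BJ)/def2-SVP in the gas phase. Then comes a 1.3 kcal/mol reaction energy in electronic energy between the separate, relaxed molecules of the two sides at M06-2X/def2-TZVP//B3LYP-D3(BJ)/def2-SVP in the gas phase. The series ends with a 4.7 kcal/mol reaction energy in electronic energy between the separate, relaxed molecules of the two sides at PBE0-D3(BJ)/def2-TZVP//B3LYP-D3(BJ)/def2-SVP in the gas phase.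

Back to the barrier, with each single point set against the level of the optimisation. In the order used above, going from B3LYP-D3(BJ)/def2-SVP to B3LYP-D3(BJ)/def2-TZVP//B3LYP-D3(BJ)/def2-SVP, in electronic energy in the gas phase, lowers the barrier, counted from the reactant at its lowest located minimum, by 2.8 kcal/mol. Next, going from B3LYP-D3(BJ)/def2-SVP to M06-2X/6-31G(d)//B3LYP-D3(BJ)/def2-SVP, in electronic energy in the gas phase, raises the barrier, counted from the reactant at its lowest located minimum, by 9.2 kcal/mol. With the other basis set of that pair, going from B3LYP-D3(BJ)/def2-SVP to M06-2X/def2-TZVP//B3LYP-D3(BJ)/def2-SVP, in electronic energy in the gas phase, raises the barrier, counted from the reactant at its lowest located minimum, by 7.8 kcal/mol. Last in the series, going from B3LYP-D3(BJ)/def2-SVP to PBE0-D3(BJ)/def2-TZVP//B3LYP-D3(BJ)/def2-SVP, in electronic energy in the gas phase, raises the barrier, counted from the reactant at its lowest located minimum, by 3.2 kcal/mol.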